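A forecaster working blind saw the drawn reaction `Brc1ccc([C:8]#[N+:7][S-:3])cc1.CS[CH:2]=[CH2:1]>>CS[C@@H:2]1[C:8](c2ccc(Br)cc2)=[N:7][S:3][CH2:1]1`, the bonds that change, the level, the medium and the question asked, and it saw no number of the calculation. The step drawn here, read from left to right, is a 1,3-dipolar cycloaddition of a nitrile sulfide to an alkene. Partner A is `[S-:3][N+:7]#[C:8]c1ccc(Br)cc1`, which bears S3, N7 and C8, and partner B is `[CH2:1]=[CH:2]SC`, which bears C1 and C2.

The structures can be read directly. In partner A, C8 carries the bromophenyl ring and shares a triple bond with N7, and N7 is joined to S3. N7 bears the formal positive charge and S3 the formal negative charge. In partner B, C2 carries the methylthio group and C1 is the methylene end of the double bond. Two bonds form, C8-C2 and S3-C1. C2-C1 drops to a single bond. C8 and N7 share a double bond in the drawn product. The product holds a five-membered ring with the methylthio group and the bromophenyl group on neighbouring ring carbons.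

From these structures, the forecaster reasoned that the lone pairs on the methylthio sulfur should enrich the alkene and make C1 its nucleophilic end. It mistook S3, the polarizable end of partner A, for the electrophilic end, which in a nitrile sulfide is the carbon, here C8. The bromophenyl group on C8 was thought to lower the empty orbital of partner A slightly. The forecaster concluded that the filled orbital of partner B should feed the empty orbital of partner A, and it expected the strongest contact to be the one between C1 and S3. At the transition state S3-C1 should therefore be the shorter contact and C8-C2 the longer one, since C2 would take a weaker part. The forecaster judged partner A to be reactive and short-lived, and it expected that a polar path with this alkene would keep the barrier beneath that of an unactivated case. Both forming bonds were expected to stay stretched well beyond their final lengths with the triple bond only slightly bent, so the forecaster judged that the transition state would be early.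

The calculation locates a saddle point with a single imaginary frequency of 365i cm-1, and the path has a single stage. On the orbital side, it places the HOMO of partner A at -5.9 eV at B3LYP-D3(BJ)/def2-SVP and the LUMO of partner A at -2.2 eV at B3LYP-D3(BJ)/def2-SVP. Opposite these stand the HOMO of partner B at -5.9 eV at B3LYP-D3(BJ)/def2-SVP and the LUMO of partner B at 0.3 eV at B3LYP-D3(BJ)/def2-SVP. The gap from the HOMO of partner B to the LUMO of partner A at B3LYP-D3(BJ)/def2-SVP, 3.7 eV, is smaller than the gap from the HOMO of partner A to the LUMO of partner B at B3LYP-D3(BJ)/def2-SVP, 6.1 eV.

The energetics of the step come next. For all of them, the level is ωB97X-D/def2-TZVP//B3LYP-D3(BJ)/def2-SVP in the gas phase and the energies are given in electronic energy, unless something else is named; a barrier is counted from the complex of the two partners. The step as a whole comes with a reaction energy in electronic energy between the minima at the two ends of the path at ωB97X-D/def2-TZVP//B3LYP-D3(BJ)/def2-SVP in the gas phase that comes to -40.4 kcal/mol. The climb to the saddle point is the following question. Keeping the structures of the saddle point and of the minima on both sides as B3LYP-D3(BJ)/def2-SVP gave them, the barrier in electronic energy above the complex of the two partners in the gas phase is 15.3 kcal/mol at B3LYP-D3(BJ)/def2-SVP, 14.3 kcal/mol at PBE0-D3(BJ)/def2-SVP, 15.4 kcal/mol at PBE0-D3(BJ)/def2-TZVP, 18.0 kcal/mol at ωB97M-V/def2-TZVP and 20.1 kcal/mol at ωB97X-D/def2-TZVP. The blind forecast of 11.0 kcal/mol for the barrier in electronic energy above the complex of the two partners at ωB97X-D/def2-TZVP//B3LYP-D3(BJ)/def2-SVP in the gas phase came out 9.1 kcal/mol too low.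

The geometry of the saddle point speaks to the two contacts in turn. The optimised structure has C8-C2 at 2.28 Å at the transition state. The forecast of 2.50 Å for C8-C2 came out 0.22 Å too long. The sulfur-carbon contact stands at S3-C1 at 2.65 Å. The forecast of 2.40 Å for S3-C1 came out 0.25 Å too short. The path closes with C8-C2 at 1.53 Å at the product end of the path and S3-C1 at 1.85 Å.

How far have the bonds come at the saddle point? Here the charges are IAO charges and the bond orders are of Wiberg's kind, in the IAO basis, at B3LYP-D3(BJ)/def2-SVP. The structure there carries a C8-C2 bond order of 0.28 at the transition state and an S3-C1 bond order of 0.29. Beside these stand a C8-N7 bond order of 2.12 and a C2-C1 bond order of 1.64. C8-C2 has made 28% of its change in bond order, and S3-C1 has made 30% of its change in bond order. The two forming bonds have made 29% of their change in bond order on average. The calculation assigns a synchronicity of 0.97 at the transition state, and S3-C1 and C8-C2 are about equally far along at the transition state. The motion over the saddle point has its own measure: C8-C2 makes up 72% of the stretching of the two forming bonds in the imaginary mode, and S3-C1 makes up 28% of the stretching of the two forming bonds in the imaginary mode. On the position of the saddle point along the path, the blind forecast that the transition state would be early holds: the transition state is early.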